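`CC(=O)[CH:9]=[N+:7]=[N-:3].C[C:8]#[CH:2]`

Five atoms make up the ring in which the bonds change: C9, N7 and N3 from the diazo compound, C8 and C2 from the alkyne. The reaction as drawn is `CC(=O)[CH:9]=[N+:7]=[N-:3].C[C:8]#[CH:2]>>CC(=O)[C@@H:9]1[N:7]=[N:3][CH:2]=[C:8]1C`. The step drawn here, read from left to right, is a 1,3-dipolar cycloaddition of a diazo compound to an alkyne.

In `CC(=O)[CH:9]=[N+:7]=[N-:3]` the atoms C9, N7 and N3 are linked in a chain by double bonds, with a formal positive charge on N7 and a formal negative charge on N3; C9 carries a hydrogen and the carbonyl group. In `C[C:8]#[CH:2]` C8 bears the methyl group, C2 bears a hydrogen, and a triple bond joins the two. Two bonds form: C9-C8 joins the carbon that carries the carbonyl group to the alkyne carbon that bears the methyl group, and N3-C2 joins the terminal nitrogen to the alkyne carbon that bears the hydrogen. The drawn product `CC(=O)[C@@H:9]1[N:7]=[N:3][CH:2]=[C:8]1C` holds a ring of five atoms and no formal charge. In it C9-N7 drops to a single bond, a double bond joins N7 and N3, and a double bond joins C8 and C2. The transition state is s-trans: the non-reacting carbonyl group on C9 has its oxygen on the side of its bond to C9 away from the double bond C9-N7.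

Two matters stay open on the way from the reactants to the ring: where the energy maximum lies, and how the two new bonds share the change. Unless something else is named, barriers are counted from the complex of the two partners and given in electronic energy, in the gas phase, at B3LYP-D3(BJ)/def2-SVP. The bond orders are of Wiberg's kind, in the IAO basis.

Where does the transition state lie? The transition state is reached at 34% of the stretch of the path in which the bonds change. The bonds to look at there are C9-C8 and N3-C2: 34% into the stretch of the path in which the bonds change, the electronic energy at B3LYP-D3(BJ)/def2-SVP in the gas phase stands at 21.9 kcal/mol above the complex of the two partners; C9-C8 is 2.28 Å long (bond order 0.29), N3-C2 is 2.18 Å long (0.33). The climb to this saddle point comes out as a barrier of 21.9 kcal/mol above the complex of the two partners, in electronic energy at B3LYP-D3(BJ)/def2-SVP in the gas phase. A further calculation on the same geometry gives a barrier of 24.7 kcal/mol above the complex of the two partners, in electronic energy at ωB97M-V/def2-TZVP//B3LYP-D3(BJ)/def2-SVP in the gas phase.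

How far have the two new bonds changed at this point? At the transition state the two forming bonds stand, on average, at 29% of their change in bond order; under 40% counts as early and over 60% as late, so it is early; the per cent of the stretch measures something else, the place on the way. Does either of them stand further along there? At the transition state, N3-C2 and C9-C8 are about equally far along.

Do C9-C8 and N3-C2 change together or one after the other? Along the path C9-C8 and N3-C2 change together. C9-C8 has made half of its change by 49% of the stretch of the path in which the bonds change, and N3-C2 has made half of its change by 51% of that stretch. The path runs in one stage.

Beyond the saddle point, the bonds to look at are again C9-C8 and N3-C2: 97% into the stretch of the path in which the bonds change, the electronic energy at B3LYP-D3(BJ)/def2-SVP in the gas phase stands at 33.4 kcal/mol below the complex of the two partners; C9-C8 is 1.57 Å long (bond order 0.96), N3-C2 is 1.54 Å long (1.03).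

From the point at 97% of that stretch the energy has 7.0 kcal/mol yet to fall to the minimum at the product end of the path. The calculation gives a reaction energy that comes to -40.4 kcal/mol between the minima at the two ends of the path, in electronic energy at B3LYP-D3(BJ)/def2-SVP in the gas phase.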